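The forecaster thought of the driving force at first sight of these structures, and it judged that force enormous. I write the structures down: `C[C@H]1C[C@:2]2(C3CCC3)[N:8]=[N:6][C@H:4]1[N:9]=[N:7]2>>C[C@H]1C[C:2](C2CCC2)=[N:8][N:6]=[CH:4]1.[N:7]#[N:9]`. As drawn, from left to right, this step is a retro-Diels-Alder loss of dinitrogen from the bridged adduct of an azine and an alkene or allene.

I read the drawing before anything else. C2 and C4 are the bridgeheads. Three bridges join them: the pair N8 and N6, the pair N7 and N9, and a bridge of two carbons. One of those carbons bears a methyl group and sits next to C4. C2 is quaternary and carries the cyclobutyl group. C4 is tertiary and carries one hydrogen. Two bonds break: C4-N9 and N7-C2. N7 and N9 leave as dinitrogen, and N9-N7 rises to a triple bond. C4-N6 and C2-N8 rise to double bonds. N8-N6 drops to a single bond. The ring that stays has six members. That much I can commit to from the drawing alone.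

Now the forecaster's reasoning. The forecaster inferred a strongly exergonic step from that driving force. It reasoned that such a step should have an early transition state. It expected neither breaking bond to come near a broken length. The forecaster judged the two ends to be unequal. It reasoned that the more substituted carbon should better stabilise the developing imine-like character. It expected N7-C2 to be the longer of the two at the transition state. The forecaster assumed that loss of dinitrogen from such an adduct should be facile. It reasoned that releasing a small molecule should bring the free-energy barrier below the electronic one. It also thought that this functional would give slightly firm barriers.

Now I go to the calculation, one bond at a time. I take the bond at C4. The optimised structures have a C4-N9 distance of 1.47 Å at the reactant end of the path and a C4-N9 distance of 1.80 Å at the transition state. The forecast of 2.05 Å for C4-N9 came out 0.25 Å too long.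

I move across to C2. Here I read an N7-C2 distance of 1.48 Å at the reactant end of the path and an N7-C2 distance of 1.83 Å at the transition state. The forecast of 2.15 Å for N7-C2 came out 0.32 Å too long.

Next I check the saddle point itself. It has a single imaginary frequency of 521i cm-1. I look at how the motion is shared: C4-N9 makes up 55% of the stretching of the two breaking bonds in the imaginary mode, and N7-C2 makes up 45% of the stretching of the two breaking bonds in the imaginary mode.

I need a scale for how far the bonds have come. Here it is: bond orders are Wiberg bond orders in the IAO basis and charges are IAO charges, at B3LYP-D3(BJ)/def2-SVP. For the breaking pair I find C4-N9 with a bond order of 0.58 at the transition state and N7-C2 with a bond order of 0.53. In the ring I find C4-N6 with a bond order of 1.28, C2-N8 with a bond order of 1.26 and N8-N6 with a bond order of 1.53. The leaving pair has N9-N7 with a bond order of 2.34.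

Now I turn those orders into progress. C4-N9 has made 41% of its change in bond order. N7-C2 has made 44% of its change in bond order. As for the pair, the two breaking bonds have made 43% of their change in bond order on average. I also note a synchronicity of 0.96 at the transition state. On the timing, at the transition state, N7-C2 and C4-N9 are about equally far along. On the route, the path runs in one stage, and along the path N7-C2 and C4-N9 change together.

How far along is the saddle point as a whole? The blind forecast that the transition state would be early does not hold: the transition state is central.

Now the energies. The setting, unless another is named: free energy (harmonic, 1 M), M06-2X/def2-TZVP//B3LYP-D3(BJ)/def2-SVP, the gas phase, with a barrier measured from the reactant at its lowest located minimum. I start with the two ends of the step, and the calculation has a reaction energy of -51.1 kcal/mol at M06-2X/def2-TZVP//B3LYP-D3(BJ)/def2-SVP in the gas phase, in free energy (harmonic, 1 M), between the separate, relaxed molecules of the two sides.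

Does the medium move the climb? At B3LYP-D3(BJ)/def2-SVP, in electronic energy, the SMD (solvation model based on density) continuum model of acetonitrile in place of the gas phase moves the barrier, counted from the reactant at its lowest located minimum, by 0.5 kcal/mol: the two values count as about the same. I try the other medium as well. At B3LYP-D3(BJ)/def2-SVP, in electronic energy, the SMD (solvation model based on density) continuum model of toluene in place of the gas phase moves the barrier, counted from the reactant at its lowest located minimum, by 0.3 kcal/mol: the two values count as about the same.

Last comes the height of the climb. Level after level on the same structures (the saddle point and the minima on both sides, from B3LYP-D3(BJ)/def2-SVP), the barrier in free energy (harmonic, 1 M) above the reactant at its lowest located minimum in the gas phase reads 7.3 kcal/mol at B3LYP-D3(BJ)/def2-SVP, 7.3 kcal/mol at B3LYP-D3(BJ)/6-31G(d), 10.8 kcal/mol at PBE0-D3(BJ)/def2-SVP, 10.0 kcal/mol at PBE0-D3(BJ)/def2-TZVP and 9.2 kcal/mol at M06-2X/def2-TZVP. The blind forecast of 13.0 kcal/mol for the barrier in free energy (harmonic, 1 M) above the reactant at its lowest located minimum at M06-2X/def2-TZVP//B3LYP-D3(BJ)/def2-SVP in the gas phase came out 3.8 kcal/mol too high.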